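Let us start with what stands on the board: `CC[N+:8](=[CH2:3])[C-:4](C#N)[C:9](CC(=O)OC)=[O:5]>>CC[N:8]1[CH2:3][O:5][C:9](CC(=O)OC)=[C:4]1C#N`. C3 is a methylene end, double-bonded to N8. N8 carries the ethyl group and the formal positive charge. C4 is also bonded to N8, and it carries the formal negative charge and the cyano group. Next to C4 sits C9, a carbonyl carbon with O5 double-bonded to it and a side chain that ends in the methyl ester group.

One new bond must form: C3-O5. In the product we count a five-membered ring of N8, C3, O5, C9 and C4, and both formal charges are gone. As drawn, C4-C9 rises to a double bond, N8-C3 drops to a single bond and C9-O5 drops to a single bond. The step drawn here, read from left to right, is a ring closure of an acyl azomethine ylide to a 4-oxazoline.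

We take the saddle point and the minima on both sides as optimised at B3LYP-D3(BJ)/def2-SVP, and every other level is a single point on those geometries. How high is the barrier to this closure? How far does that number differ from level to level? Where does the product lie against the reactant? What follows is electronic energy at B3LYP-D3(BJ)/def2-SVP in the gas phase, with each barrier counted from the reactant at its lowest located minimum, wherever nothing else is named.

We begin with the shifts, one level at a time. From B3LYP-D3(BJ)/def2-SVP to B3LYP-D3(BJ)/6-31G(d)//B3LYP-D3(BJ)/def2-SVP the barrier, counted from the reactant at its lowest located minimum, moves by 0.8 kcal/mol: the two values count as about the same; both barriers are in electronic energy in the gas phase. Next on the board, from B3LYP-D3(BJ)/def2-SVP to B3LYP-D3(BJ)/def2-TZVP//B3LYP-D3(BJ)/def2-SVP the barrier, counted from the reactant at its lowest located minimum, rises by 1.3 kcal/mol; both barriers are in electronic energy in the gas phase. Two levels remain, and we write them beneath the others. From B3LYP-D3(BJ)/def2-SVP to M06-2X/6-311+G(d,p)//B3LYP-D3(BJ)/def2-SVP the barrier, counted from the reactant at its lowest located minimum, rises by 1.7 kcal/mol; both barriers are in electronic energy in the gas phase. At the end of the row, from B3LYP-D3(BJ)/def2-SVP to M06-2X/def2-TZVP//B3LYP-D3(BJ)/def2-SVP the barrier, counted from the reactant at its lowest located minimum, rises by 1.9 kcal/mol; both barriers are in electronic energy in the gas phase.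

And the barrier itself? Level after level on the same structures (the saddle point and the minima on both sides, from B3LYP-D3(BJ)/def2-SVP), the barrier in electronic energy above the reactant at its lowest located minimum in the gas phase reads 8.4 kcal/mol at B3LYP-D3(BJ)/def2-SVP, 7.6 kcal/mol at B3LYP-D3(BJ)/6-31G(d), 9.7 kcal/mol at B3LYP-D3(BJ)/def2-TZVP, 10.1 kcal/mol at M06-2X/6-311+G(d,p) and 10.3 kcal/mol at M06-2X/def2-TZVP.

That leaves the product. For this closure the calculation gives a -2.2 kcal/mol reaction energy at B3LYP-D3(BJ)/def2-SVP in the gas phase, in electronic energy, between the reactant and the product, each at its lowest located minimum. Beside it we write a -3.4 kcal/mol reaction energy at B3LYP-D3(BJ)/6-31G(d)//B3LYP-D3(BJ)/def2-SVP in the gas phase, in electronic energy, between the reactant and the product, each at its lowest located minimum. The next entry is a -0.8 kcal/mol reaction energy at B3LYP-D3(BJ)/def2-TZVP//B3LYP-D3(BJ)/def2-SVP in the gas phase, in electronic energy, between the reactant and the product, each at its lowest located minimum. Then comes a -6.0 kcal/mol reaction energy at M06-2X/6-311+G(d,p)//B3LYP-D3(BJ)/def2-SVP in the gas phase, in electronic energy, between the reactant and the product, each at its lowest located minimum. The row closes with a -6.3 kcal/mol reaction energy at M06-2X/def2-TZVP//B3LYP-D3(BJ)/def2-SVP in the gas phase, in electronic energy, between the reactant and the product, each at its lowest located minimum.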